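The groups on and beside the reacting atoms are what I look at in `COC(=O)[c:6]1[cH:8][cH:3]oc(=O)[cH:7]1.CO[C:9]#[CH:4]>>COC(=O)[C:6]1=[CH:8][C@H:3]2OC(=O)[C@@H:7]1[C:9](OC)=[CH:4]2`. The step drawn here, read from left to right, is a Diels-Alder reaction of a 2-pyrone with an alkyne. The pyrone on the left is a six-membered ring with one ring oxygen and a lactone carbonyl, and a methyl ester is its one substituent. C7 carries a hydrogen and sits between the lactone carbonyl carbon and C6, the carbon with the ester. C3 carries a hydrogen and is bonded to the ring oxygen and to C8, a ring carbon with one hydrogen. The partner is methoxyacetylene, a terminal alkyne: C9 bears the methoxy group and C4 bears a hydrogen. The product is a bicyclic lactone with C3 and C7 as its two bridgeheads. Three bridges join those two carbons: C8 and C6 in one, C4 and C9 in the second, the ring oxygen and the lactone carbonyl carbon in the third. Two bonds are new on the product side: C7-C9, from the carbon next to the lactone carbonyl to the alkyne carbon with the methoxy group, and C3-C4, from the carbon next to the ring oxygen to the alkyne carbon with the hydrogen. No atom leaves either molecule, and no bond is gone outright. C7-C6 and C8-C3 each drop to a single bond, and C6-C8 rises to a double bond. The triple bond C9-C4 is a double bond in the product. There the ester stands on the double bond C6-C8 and the methoxy group on the double bond C9-C4. A reaction energy is the difference between the separate, relaxed molecules of the two sides; the comparison is of electronic energies in the gas phase; one set of geometries, optimised at B3LYP-D3(BJ)/def2-SVP, serves both levels. From B3LYP/def2-SVP to B3LYP-D3(BJ)/def2-SVP this step's reaction energy goes from -42.1 kcal/mol to -49.7 kcal/mol; that is a shift of -7.6 kcal/mol. In this class, with 389 steps counted, the median shift is -9.0 kcal/mol, with eight of ten between -10.6 kcal/mol and -7.8 kcal/mol; among those counted, this step lies over that span. For a further step in this class, its reaction energy at B3LYP/def2-SVP less 9.0 kcal/mol stands for the one at B3LYP-D3(BJ)/def2-SVP, allowing 1.6 kcal/mol, that span's farthest reach from its median; the margin is on the shift between the two levels alone, not on how accurate either level is. On this step: -42.1 kcal/mol less 9.0 kcal/mol gives -51.1 kcal/mol, against -49.7 kcal/mol at B3LYP-D3(BJ)/def2-SVP; the difference, 1.4 kcal/mol, is inside the margin; a step beyond the span's end nearer the median can still lie inside the margin, which is the span's longer side.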